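`CC(C)/[CH:1]=[S+:5]/[O-:3].C[C:7]#[C:4]C(F)(F)F>>CC(C)[C@@H:1]1[S:5][O:3][C:7](C)=[C:4]1C(F)(F)F`

`Clc1ccc(/[CH:1]=[S+:5]/[O-:3])cc1.C[C:7]#[C:4]C(F)(F)F>>C[C:7]1=[C:4](C(F)(F)F)[C@@H:1](c2ccc(Cl)cc2)[S:5][O:3]1`

One class holds both reactions shown: taken from left to right as drawn, either one is a 1,3-dipolar cycloaddition of a sulfine (a thiocarbonyl oxide) to an alkyne.

The single change from the isopropyl member to the 4-chlorophenyl member is the group on C1: the isopropyl member has an isopropyl group there, the 4-chlorophenyl member a 4-chlorophenyl group. On the left-hand side of each reaction stand two molecules. One is the sulfine, in which C1 carries that group and one hydrogen and is double-bonded to S5; S5 bears a positive formal charge, and O3, bound to S5, a negative one. The other is the alkyne, with C4 and C7 joined by a triple bond, a trifluoromethyl group on C4 and a methyl group on C7. On the right-hand side of each reaction stands one molecule, with a ring of five atoms, C1, S5, O3, C7 and C4, and no formal charges. Two bonds are new in both reactions: C1-C4 and O3-C7. No bond between labelled atoms is gone as drawn. C1-S5 drops to a single bond, and C4-C7 drops to a double bond. On both sides of each reaction the changed group is attached directly to C1, an atom whose bonds change. In the 4-chlorophenyl member a ring carbon makes that attachment, and the chlorine stands further off, para to that ring carbon.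

The reaction energies compared are electronic ones, from the single level B3LYP-D3(BJ)/def2-SVP; the same structures, those optimised in the gas phase, are used in both media; a reaction energy is, for both members, the difference between the separate, relaxed molecules of the two sides, left-hand side subtracted from right-hand side; which member has the lower, that is the more negative, reaction energy is said only for differences above 1.0 kcal/mol.

In the gas phase the isopropyl member shows a reaction energy of -72.4 kcal/mol, the 4-chlorophenyl member one of -67.0 kcal/mol; the two differ by 5.4 kcal/mol, with the isopropyl member the lower.

For the reaction energy in a conductor-like polarizable continuum model of toluene the calculation returns -69.6 kcal/mol for the isopropyl member and -64.7 kcal/mol for the 4-chlorophenyl member: the isopropyl member is lower in reaction energy by 4.9 kcal/mol.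

The 4-chlorophenyl member's reaction energy less the isopropyl member's equals the energy of an exchange on paper, in which the 4-chlorophenyl member's reaction runs forwards and the isopropyl member's backwards.

The isopropyl member's reaction energy shifts by +2.8 kcal/mol between the gas phase and the conductor-like model of toluene; the 4-chlorophenyl member's shifts by +2.3 kcal/mol; that takes the difference from +5.4 kcal/mol to +4.9 kcal/mol: a change of 0.5 kcal/mol.

The count for this class covers 566 pairs built from 461 reactions: by size, reaction energies shift by 2.5 kcal/mol in the median and differences change by 0.3 kcal/mol; eight in ten differences change by no more than 0.5 kcal/mol; ranking is possible in the gas phase for 435 pairs: in the conductor-like model of toluene the ranking comes out the same in 422, opposite in none, too close to call in 13; this pair was itself counted.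

Looking ahead to the next pair of this class, the difference in the conductor-like model of toluene can be put equal to the one in the gas phase, a rule that is off by 0.5 kcal/mol or less eight times out of ten; in 422 of the 435 ranked pairs the lower member stays the same; the 0.3 kcal/mol of a difference compares with 2.5 kcal/mol for a reaction energy on its own: at least double; whether the continuum model is right in itself, these counts do not say.

The rule, applied to this pair, misses by 0.5 kcal/mol, within the 0.5 kcal/mol allowed; the ranking is the same both times: the isopropyl member lies lower in the gas phase and in the conductor-like model of toluene.

How often such an estimate holds was counted on some computed cases of the class; for further cases it may hold less often.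

The def2-SVP basis is too small for the bonds of oxidised sulfur. B3LYP-D3(BJ)/def2-SVP puts the gas-phase reaction energies too low: on the same geometries ωB97M-V/def2-TZVP gives -59.4 kcal/mol for the isopropyl member and -57.7 kcal/mol for the 4-chlorophenyl member.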